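`O=[N+]([O-])c1cccc([C:6]#[N+:1][N-:2][C:5](c2ccccc2)=[O:3])c1`

How does this chain close to its ring, atom by atom, and what barrier does the step carry?

Start with the groups on C6 and C5 in `O=[N+]([O-])c1cccc([C:6]#[N+:1][N-:2][C:5](c2ccccc2)=[O:3])c1>>O=[N+]([O-])c1cccc(-[c:6]2[o:3][c:5](-c3ccccc3)[n:2][n:1]2)c1`. As drawn, from left to right, this step is a ring closure of an N-acyl nitrile imine to a 1,3,4-oxadiazole. C6 carries a phenyl ring, and that ring bears a nitro group meta to the carbon bonded to C6. C5 carries a plain phenyl ring and is the carbon of a carbonyl group, with O3 as its oxygen. In the reactant the chain runs from C6 through N1 and N2 to C5 and on to O3. C6 is triply bonded to N1, and N1 holds a formal positive charge. N2, singly bonded to both N1 and C5, holds a formal negative charge. The one new bond is C6-O3, and it joins the two ends of that chain into a ring of five atoms. C6 has two neighbours in the reactant, N1 and a carbon of its phenyl ring, and in the product it has O3 as a third. O3, bonded only to C5 in the reactant, is bonded to both ring carbons in the product. Draw the product ring with alternating single and double bonds: N2-C5 rises to a double bond, C5-O3 drops to a single bond, and C6-N1, triple in the reactant, is a double bond in the product. The formal charges on N1 and N2 are gone in the product.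

As its zero a barrier has the reactant at its lowest located minimum; the barriers told here are electronic energies, all at B3LYP-D3(BJ)/def2-SVP; the geometries are those optimised in the gas phase, and a solvent model enters by single-point energies on them. This step has a barrier of 6.2 kcal/mol in the gas phase and one of 8.0 kcal/mol in a conductor-like polarizable continuum model of acetonitrile; that makes a shift of +1.8 kcal/mol. With 134 steps of this class counted, the same change of medium shifts the barrier by +1.5 kcal/mol in the median, and by +0.6 kcal/mol to +1.9 kcal/mol in eight of ten; this step belongs to those counted and lies within that span. Should a further step of the class come up, add 1.5 kcal/mol to the value in the gas phase, and the result estimates that step's barrier in the conductor-like model of acetonitrile, the margin being 0.9 kcal/mol, the span's greatest distance from the median; the margin is as wide as the shift scatters in the class and says nothing of a model's accuracy; with 0.9 kcal/mol of margin on 1.5 kcal/mol, eight cases of ten share the sign of the shift, while its size runs from +0.6 kcal/mol to +1.9 kcal/mol. Taking this step as the case, 6.2 kcal/mol plus 1.5 kcal/mol is 7.7 kcal/mol, beside 8.0 kcal/mol computed in the conductor-like model of acetonitrile; the gap, 0.3 kcal/mol, lies inside the margin; with nothing added the gap would be 1.8 kcal/mol.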